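`c1cc([C:7]([O:1][CH2:5][CH:9]=[CH2:8])=[CH2:3])co1`

We begin with the bonds that have to be made and broken: C3-C8 forms and O1-C5 breaks. Here is the starting structure, `c1cc([C:7]([O:1][CH2:5][CH:9]=[CH2:8])=[CH2:3])co1`, and here is where it has to arrive, `c1cc([C:7](=[O:1])[CH2:3][CH2:8][CH:9]=[CH2:5])co1`. Let us read along the reacting chain. C3 is a methylene end, double-bonded to C7; C7 carries the five-membered ring and O1; O1 is bonded to C5; C5 is bonded to C9; and C9 is double-bonded to the methylene end C8. That is a chain of six atoms, with C3 and C8 at its two ends and O1-C5 in its middle. The other bonds of the chain answer to those two changes. C7-O1 rises to a double bond, and C5-C9 rises to a double bond. C3-C7 drops to a single bond, and C9-C8 drops to a single bond. Written out with every label, the change is `c1cc([C:7]([O:1][CH2:5][CH:9]=[CH2:8])=[CH2:3])co1>>c1cc([C:7](=[O:1])[CH2:3][CH2:8][CH:9]=[CH2:5])co1`.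

Where, then, is the fork? The list of changing bonds is the same for both paths, and both paths leave the same structure and reach the same one. What differs is the name of the path: at the transition state the reacting atoms form a ring of six atoms, and the calculation has that ring once as a boat and once as a chair. That leaves us with open questions. How high does each path go? How far has O1-C5 come at each transition state, and how does C3-C8 stand beside it? Does the forming bond or the charge on any reacting atom tell the two apart?

We note one convention on the board: the charges are IAO charges and the bond orders are of Wiberg's kind, in the IAO basis, at B3LYP-D3(BJ)/def2-SVP. We take the boat path now. The breaking bond is where we look: O1-C5 has covered 55% of the way to its product bond order at the boat transition state. Which has come further here, the bond that breaks or the bond that forms? At the boat transition state, O1-C5 is further along than C3-C8.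

Now the chair path, from the same starting structure. We look at the breaking bond again: O1-C5 has covered 48% of the way to its product bond order at the chair transition state.

We turn to the heights of the two transition states, and here what follows is electronic energy at ωB97M-V/def2-TZVP on geometries from B3LYP-D3(BJ)/def2-SVP in the gas phase wherever nothing else is named, with each barrier counted from the reactant at its lowest located minimum. Setting chair beside boat, going from the chair path to the boat path raises the barrier in electronic energy above the reactant at its lowest located minimum at ωB97M-V/def2-TZVP//B3LYP-D3(BJ)/def2-SVP in the gas phase by 4.8 kcal/mol, from 29.5 kcal/mol to 34.3 kcal/mol. On the fork itself, the chair path is favoured over the boat path, of the paths computed.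

Where do the two transition states differ? On the breaking bond, the share of its change in bond order that O1-C5 has made at the chair transition state, 48%, is smaller than that at the boat transition state, 55%. What of the forming bond and the charges on the four atoms at its ends and at the ends of the breaking bond? The two paths are about the same in the share of its change in bond order that C3-C8 has made, the charge on C3, the charge on O1, the charge on C5 and the charge on C8, all at the transition state. How far along the path does each transition state stand? The transition state is central in both paths.

On the product side, the reaction energy in electronic energy between the separate, relaxed molecules of the two sides at ωB97M-V/def2-TZVP//B3LYP-D3(BJ)/def2-SVP in the gas phase on the chair path, -20.7 kcal/mol, and that on the boat path, -20.7 kcal/mol, are about the same. One last comparison goes on the board: the barrier in electronic energy above the reactant at its lowest located minimum at B3LYP-D3(BJ)/def2-SVP in the gas phase on the chair path, 25.0 kcal/mol, is lower than that on the boat path, 28.9 kcal/mol.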